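`C[C@:1]12C[C@H](C3CCC3)[C@H:8]([CH:3]=[N:7]1)[N:5]=[N:6]2`

C1-N6 and N5-C8 are the two bonds that have to break in `C[C@:1]12C[C@H](C3CCC3)[C@H:8]([CH:3]=[N:7]1)[N:5]=[N:6]2>>C[C:1]1=[N:7][CH:3]=[CH:8][C@@H](C2CCC2)C1.[N:5]#[N:6]`, and the new bonding lies between atoms joined in the reactant: C1 and N7, C8 and C3, N6 and N5. As drawn, from left to right, this step is a retro-Diels-Alder loss of dinitrogen from the bicyclic adduct of an azine and an alkene. The reactant `C[C@:1]12C[C@H](C3CCC3)[C@H:8]([CH:3]=[N:7]1)[N:5]=[N:6]2` is a bicycle whose bridgeheads, C1 and C8, are linked by three bridges of two atoms each. One bridge is N6 and N5, joined by a double bond; the second is N7 and C3, also joined by a double bond; the third is a methylene group on C1 and a methine carbon on C8 that carries a cyclobutyl ring. C1 bears a methyl group, and C8 bears a hydrogen. With C1-N6 and N5-C8 broken, N5 and N6 leave as dinitrogen `[N:5]#[N:6]`, and N6-N5 rises to a triple bond. The other product is `C[C:1]1=[N:7][CH:3]=[CH:8][C@@H](C2CCC2)C1`, a six-membered ring with N7 as its one nitrogen: C1-N7 rises to a double bond at the methyl-bearing C1, C3-N7 drops to a single bond, and C8-C3 rises to a double bond. Both barriers are electronic energies in the gas phase, counted from the reactant at its lowest located minimum, on geometries from B3LYP-D3(BJ)/def2-SVP. 7.2 kcal/mol at B3LYP-D3(BJ)/def2-SVP, 10.7 kcal/mol at ωB97M-V/def2-TZVP: this step's barrier moves by +3.5 kcal/mol between the two. Of its class 376 steps are computed alike: for them that move has a median of +3.3 kcal/mol, and eight of ten lie between +2.8 kcal/mol and +3.8 kcal/mol: this step lies inside that span. Take the barrier at B3LYP-D3(BJ)/def2-SVP of a next step computed alike and add the median of its class; the barrier at ωB97M-V/def2-TZVP should lie within 0.5 kcal/mol of that: of the steps counted, eight of ten or more bear that out. Taken as it is, this step's barrier at B3LYP-D3(BJ)/def2-SVP misses the one at ωB97M-V/def2-TZVP by 3.5 kcal/mol; the sum with the median, 10.5 kcal/mol, is 0.2 kcal/mol off, within the allowance. This step is itself among the 376 steps counted.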